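`C[Si:3](C)(C)[CH2:4][C:8](C1CC1)=[O:9]>>C[Si:3](C)(C)[O:9][C:8](C1CC1)=[CH2:4]`

`COC(OC)[C:8](=[O:9])[CH2:4][Si:3](C)(C)C>>COC(OC)[C:8]([O:9][Si:3](C)(C)C)=[CH2:4]`

Taken from left to right as drawn, the one reaction is a 1,3-shift of a silyl group from carbon to oxygen and so is the other.

What stays the same in both reactions is the chain of Si3, C4, C8 and O9, with three methyl groups on Si3. The left-hand side of each is a ketone: Si3 is bonded to the methylene carbon C4, C4 is bonded to C8, and C8 carries the carbonyl oxygen O9. The right-hand side of each is a silyl enol ether with a terminal methylene at C4. The new bond there is Si3-O9, and Si3-C4 is gone. C4-C8 rises to a double bond, and C8-O9 drops to a single bond. The one group that is changed from member to member stands on C8. In the cyclopropyl member, the group is a ring of three carbon atoms. In the dimethoxymethyl member, it is one carbon bearing a hydrogen and two methoxy groups. Each group is joined to C8 through a single carbon atom, on the left-hand side and on the right-hand side alike, and so sits directly on an atom whose bonds change.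

The four numbers rest on the structures optimised at B3LYP-D3(BJ)/def2-SVP, on which the harmonic frequencies are computed at the same level; neither the level nor the medium changes: each number is a reaction energy at B3LYP-D3(BJ)/def2-SVP in the gas phase; lower means further towards the negative; at 1.0 kcal/mol or less apart, two reaction energies are too close to call; a reaction energy is, for both members, the difference between the reactant and the product, each at its lowest located minimum, left-hand side subtracted from right-hand side; the zero-point-corrected energy of a molecule is its electronic energy together with what its harmonic vibrations hold at absolute zero.

The cyclopropyl member's reaction energy in electronic energy amounts to -5.8 kcal/mol, the dimethoxymethyl member's to -7.2 kcal/mol; the dimethoxymethyl member's reaction energy is the lower of the two, by 1.4 kcal/mol.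

The cyclopropyl member has a reaction energy of -6.0 kcal/mol in the zero-point-corrected energy, the dimethoxymethyl member one of -7.1 kcal/mol; the dimethoxymethyl member's reaction energy is the lower of the two, by 1.1 kcal/mol.

Run the dimethoxymethyl member's reaction forwards and the cyclopropyl member's backwards, on paper: the energy of that exchange is the dimethoxymethyl member's reaction energy less the cyclopropyl member's.

On going from electronic energy to the zero-point-corrected energy the reaction energy of the cyclopropyl member shifts by -0.2 kcal/mol, the one of the dimethoxymethyl member by +0.1 kcal/mol; the difference was -1.4 kcal/mol and becomes -1.1 kcal/mol: a change of 0.3 kcal/mol.

The count for this class covers 196 pairs built from 185 reactions: the median shift of a reaction energy is 0.2 kcal/mol in size, the median change of a difference 0.2 kcal/mol; eight in ten differences change by 0.4 kcal/mol or less; for the 145 pairs that can be ranked in electronic energy, the ranking in the zero-point-corrected energy is the same in 143, reversed in none and too close to call in 2; this pair is part of that count.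

Looking ahead to the next pair of this class, the difference in the zero-point-corrected energy can be put equal to the one in electronic energy, a rule that is off by 0.4 kcal/mol or less eight times out of ten; the ranking is kept in 143 of 145 ranked pairs; here the difference is no steadier than a single reaction energy, whose median shift is 0.2 kcal/mol against 0.2 kcal/mol; whether the harmonic treatment is right in itself, these counts do not say.

For this pair the rule is off by 0.3 kcal/mol, a miss within the 0.4 kcal/mol that covers eight pairs in ten; in electronic energy as in the zero-point-corrected energy, the lower reaction energy belongs to the dimethoxymethyl member.

How often such an estimate holds was counted on some computed cases of the class; for further cases it may hold less often.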